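Question: for the step `[H]/N=[C:1](\[C-:8]=[O+:7]\[H])[CH2:2]C=C>>C=C[CH2:2][C:8]([OH:7])=[C:1]=N`, how high is the barrier, how long are the two changing bonds at the saddle point, and where on the path does the saddle point lie?

The forecaster thought at once of a shift of the allyl group from one carbon to its neighbour. The drawn structures allow that reading. In `[H]/N=[C:1](\[C-:8]=[O+:7]\[H])[CH2:2]C=C` the carbon C1 carries the imine nitrogen, the methylene carbon C2 of the allyl group and the carbon C8. C8 in turn bears only the hydroxyl oxygen O7 and C1, with a formal negative charge on C8 and a formal positive charge on O7. In `C=C[CH2:2][C:8]([OH:7])=[C:1]=N` the allyl group stands on C8. C2-C8 forms and C2-C1 breaks, and the three atoms C1, C2 and C8 make up the ring of the transition state.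

The forecaster reasoned that the drawn charges stand for lone-pair donation from oxygen into an empty orbital on a divalent C8. It pictured C2 sliding across through a bridged arrangement of three centres. The forecaster argued that turning a divalent carbon into a carbon with all its bonds should release energy, and that this should pull the saddle point toward the reactant side. Against that, the forecaster held that the donation from the hydroxyl group would steady the starting material and should make the climb costlier. It reasoned that a migrating carbon should cost more than a migrating hydrogen would. The forecaster thought that the vinyl group could spread the charge developing on the bridging carbon, so that the allyl group should migrate readily. Weighing these against each other, the forecaster expected a barrier of middling height. For the geometry, the forecaster expected C2 to stay closer to the carbon it leaves than to the carbon it joins. The forecaster judged that the new bond would still be unfinished and the old one stretched to a moderate degree, while the imine carbon should already be on its way to the cumulated arrangement. From this balance the forecaster concluded that the saddle point would be central.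

Now the calculation, geometry before energy. At the start the calculation gives a C2-C1 distance of 1.52 Å at the reactant end of the path, and at the finish a C2-C8 distance of 1.51 Å at the product end of the path. Between them lies a saddle point with a single imaginary frequency of 522i cm-1, and along the path the bonds change in one stage. The triangle there shows 2.00 Å for C2-C8 and 1.89 Å for C2-C1 at the transition state. For what these lengths mean in bonding terms, a convention is needed: bond orders are Wiberg bond orders in the IAO basis and charges are IAO charges, at B3LYP-D3(BJ)/def2-SVP. The calculation finds a C2-C8 bond order of 0.39 at the transition state and a C2-C1 bond order of 0.46. On the scale from reactant to product, the two forming and breaking bonds have made 46% of their change in bond order on average. The two bonds that stay in place also respond: the calculation gives a C8-C1 bond order of 1.48 and a C8-O7 bond order of 1.16. The migrating carbon is described by C2 with a charge of -0.27 e at the reactant end of the path and then by C2 with a charge of -0.22 e at the transition state.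

The energies come next, and their convention is stated once: energies are given in electronic energy at ωB97M-V/def2-TZVP//B3LYP-D3(BJ)/def2-SVP in the gas phase, unless something else is named, and a barrier is counted from the minimum at the reactant end of the path. The calculation gives a reaction energy of -26.2 kcal/mol in electronic energy between the minima at the two ends of the path at ωB97M-V/def2-TZVP//B3LYP-D3(BJ)/def2-SVP in the gas phase. For the climb, the same saddle point gives a barrier in electronic energy above the minimum at the reactant end of the path in the gas phase of 23.0 kcal/mol at B3LYP-D3(BJ)/def2-SVP, 22.5 kcal/mol at M06-2X/def2-TZVP and 25.7 kcal/mol at ωB97M-V/def2-TZVP.

The guesses can now be taken one by one. On the bond being made, the blind forecast of 2.05 Å for C2-C8 at the transition state came out 0.05 Å too long, which counts as a hit. On the bond being given up, the forecast of 1.85 Å for C2-C1 came out 0.04 Å too short, which counts as a hit. On the place of the saddle point along the path, the blind forecast that the transition state would be central holds: the saddle point is central. On the height of the climb, the blind forecast of 18.0 kcal/mol for the barrier in electronic energy above the minimum at the reactant end of the path at ωB97M-V/def2-TZVP//B3LYP-D3(BJ)/def2-SVP in the gas phase came out 7.7 kcal/mol too low.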